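Question: for the fragmentation `CN(C)C(=O)[C@H:2]1[CH2:5][C:8](=O)[N:7]1C>>CN(C)C(=O)[CH:2]=[CH2:5].C[N:7]=[C:8]=O`, how does the computed barrier depend on the level at which the energy is evaluated?

Answer. Begin with the groups on the reacting atoms of the reactant `CN(C)C(=O)[C@H:2]1[CH2:5][C:8](=O)[N:7]1C`. The molecule holds a four-membered ring made of C2, C5, C8 and N7. C2 is a stereocentre that bears one hydrogen and, outside the ring, the dimethylamide group. C5 is a methylene carbon between C2 and C8. C8 is a carbonyl carbon, joined to oxygen by a double bond, and N7 carries a methyl group.

The products are `CN(C)C(=O)[CH:2]=[CH2:5]` and `C[N:7]=[C:8]=O`. Reading the two sides against each other, C5-C8 breaks and C2-N7 breaks. These two bonds stand opposite each other in the ring, so the ring comes apart into two pieces of two ring atoms each. In the piece that keeps the dimethylamide group, C5-C2 rises to a double bond. In the other piece, N7-C8 rises to a double bond, while C8 keeps its double bond to oxygen. In the transition state, the carbonyl of the dimethylamide group is s-cis to the forming C5-C2 double bond.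

The saddle point and the minima on both sides were optimised at B3LYP-D3(BJ)/def2-SVP in the gas phase; every other level enters as a single point on those geometries. Two things are open. What does going from the geometry's own level to each of the other levels do to the barrier? And how high is the barrier at each of them?

An energy needs its convention stated beforehand: the level is B3LYP-D3(BJ)/def2-SVP in the gas phase and the energies are given in electronic energy, unless something else is named; a barrier is counted from the reactant at its lowest located minimum.

The shifts are taken with the two levels of one family next to each other, then the remaining level. For the ring opening, in electronic energy in the gas phase, the change from B3LYP-D3(BJ)/def2-SVP to M06-2X/6-31G(d)//B3LYP-D3(BJ)/def2-SVP raises the barrier, counted from the reactant at its lowest located minimum, by 6.0 kcal/mol. With the other basis set of that family, in electronic energy in the gas phase, the change from B3LYP-D3(BJ)/def2-SVP to M06-2X/def2-TZVP//B3LYP-D3(BJ)/def2-SVP raises the barrier, counted from the reactant at its lowest located minimum, by 4.4 kcal/mol. For the remaining level, in electronic energy in the gas phase, the change from B3LYP-D3(BJ)/def2-SVP to ωB97X-D/def2-TZVP//B3LYP-D3(BJ)/def2-SVP raises the barrier, counted from the reactant at its lowest located minimum, by 5.5 kcal/mol.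

Now the barriers themselves, in the same order of levels. According to the calculation, the barrier in electronic energy above the reactant at its lowest located minimum in the gas phase, always with the saddle point and the minima on both sides as optimised at B3LYP-D3(BJ)/def2-SVP, comes to 55.6 kcal/mol at B3LYP-D3(BJ)/def2-SVP, 61.6 kcal/mol at M06-2X/6-31G(d), 60.0 kcal/mol at M06-2X/def2-TZVP and 61.1 kcal/mol at ωB97X-D/def2-TZVP.

The reaction energies come in the same order. At the geometry's own level the fragmentation has a 19.1 kcal/mol reaction energy in electronic energy between the separate, relaxed molecules of the two sides at B3LYP-D3(BJ)/def2-SVP in the gas phase. Next comes a 22.9 kcal/mol reaction energy in electronic energy between the separate, relaxed molecules of the two sides at M06-2X/6-31G(d)//B3LYP-D3(BJ)/def2-SVP in the gas phase. The single points then give a 17.1 kcal/mol reaction energy in electronic energy between the separate, relaxed molecules of the two sides at M06-2X/def2-TZVP//B3LYP-D3(BJ)/def2-SVP in the gas phase. The series closes with a 19.4 kcal/mol reaction energy in electronic energy between the separate, relaxed molecules of the two sides at ωB97X-D/def2-TZVP//B3LYP-D3(BJ)/def2-SVP in the gas phase.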